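What does it take to run this step, `Cc1ccc(/[N:5]=[CH:4]/[CH:9]=[CH:3]\[CH3:1])cc1>>Cc1ccc([NH:5]/[CH:4]=[CH:9]\[CH:3]=[CH2:1])cc1`, and what does its transition state look like?

Looking at those two structures, the forecaster thought of a hydrogen carried along a conjugated chain inside one molecule, with the double bonds moving over by one position. Let us read the drawing ourselves before going on. On the left an aryl ring with a para methyl group stands on N5. N5 is doubly bonded to C4, C4 is singly bonded to C9, C9 is doubly bonded to C3, and C3 carries C1, a methyl carbon that holds H1. On the right the former H1 stands on N5 and C1 is a methylene end. So H1-C1 breaks and H1-N5 forms. Along the chain, C1-C3 rises to a double bond and C9-C4 rises to a double bond, while C3-C9 drops to a single bond and C4-N5 drops to a single bond. The aryl ring and its para methyl group stay as drawn on both sides.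

As drawn, from left to right, this step is a [1,5] sigmatropic shift of hydrogen from a methyl group, cis to the imine carbon and facing the lone pair of nitrogen, to the nitrogen of a 1-azadiene, giving a dienamine.

With the drawing read, what did the forecaster make of the height of the climb? The forecaster reasoned that a step of this kind would need a thermal push. It argued that the two ends of the chain would have to be brought close. The double-bond geometry should already point the methyl group toward the nitrogen side, and the forecaster concluded that little extra penalty would arise. The forecaster assumed that the lone pair of nitrogen would stabilise the shared hydrogen. That should bring the barrier a little under that of an all-carbon chain. The forecaster concluded with one figure for the barrier.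

And the transition state? The forecaster expected the hydrogen to sit close to midway between C1 and N5, which would make the transition state central. The forecaster reasoned that the carbon side would be slightly longer because H1-C1 would be the bond sacrificed and H1-N5 would be intrinsically the shorter bond. It concluded with one length for each of the two.

Now let us turn to the calculation, and take the energy first. Here the level is ωB97M-V/def2-TZVP//B3LYP-D3(BJ)/def2-SVP in the gas phase, energies are told in electronic energy and a barrier is measured from the reactant at its lowest located minimum, save where something else is named. For the step from end to end the calculation gives a 0.6 kcal/mol reaction energy between the reactant and the product, each at its lowest located minimum, in electronic energy at ωB97M-V/def2-TZVP//B3LYP-D3(BJ)/def2-SVP in the gas phase. The climb comes out as a barrier of 28.7 kcal/mol above the reactant at its lowest located minimum, in electronic energy at ωB97M-V/def2-TZVP//B3LYP-D3(BJ)/def2-SVP in the gas phase. The blind forecast of 33.0 kcal/mol for the barrier in electronic energy above the reactant at its lowest located minimum at ωB97M-V/def2-TZVP//B3LYP-D3(BJ)/def2-SVP in the gas phase lies 4.3 kcal/mol over the calculated value.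

Next comes the hydrogen in flight, one bond at a time. Start on the methyl side, where the hydrogen departs. The optimised path opens there with an H1-C1 distance of 1.10 Å at the reactant end of the path, and then comes an H1-C1 distance of 1.39 Å at the transition state. The forecast of 1.42 Å for H1-C1 is 0.03 Å longer than the calculated value and counts as a hit.

Now cross over to the nitrogen. The arriving hydrogen stands at an H1-N5 distance of 1.34 Å. As for that distance, the forecast of 1.32 Å for H1-N5 is 0.02 Å shorter than the calculated value and counts as a hit. The finished bond shows an H1-N5 distance of 1.01 Å at the product end of the path.

What sort of motion carries the hydrogen over the top? The saddle point has a single imaginary frequency of 1841i cm-1. H1-N5 makes up 53% of the stretching of the two forming and breaking bonds in the imaginary mode, and H1-C1 makes up 47% of the stretching of the two forming and breaking bonds in the imaginary mode.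

For charges and bonds we need one more convention. The charges are IAO charges and the bond orders are of Wiberg's kind, in the IAO basis, at B3LYP-D3(BJ)/def2-SVP. Look first at the travelling atom, which starts with 0.15 e on H1 at the reactant end of the path and then carries 0.21 e on H1 at the transition state. The carbon it departs from has -0.39 e on C1 at the reactant end of the path, then -0.45 e on C1 at the transition state. The nitrogen it reaches has -0.27 e on N5 at the reactant end of the path, then -0.24 e on N5 at the transition state.

Now the bonds of the chain, which the drawing told us to watch. The calculation shows a C1-C3 bond order of 1.35 and a C9-C4 bond order of 1.35. Beside these stand a C3-C9 bond order of 1.48 and a C4-N5 bond order of 1.50. The two bonds to hydrogen show an H1-N5 bond order of 0.43 and an H1-C1 bond order of 0.45.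

How far has each of those two come? H1-N5 has made 49% of its change in bond order, and H1-C1 has made 52% of its change in bond order. The two forming and breaking bonds have made 50% of their change in bond order on average. On the look of the saddle point, the blind forecast that the transition state would be central holds: the transition state is central.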